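`C[CH:6]=[N+:4]=[N-:5].FC(F)[C:9]#[CH:2]>>C[C@@H:6]1[N:4]=[N:5][C:9](C(F)F)=[CH:2]1`

`C[CH:6]=[N+:4]=[N-:5].c1coc([C:9]#[CH:2])n1>>C[C@H:6]1[N:4]=[N:5][C:9](c2ncco2)=[CH:2]1`

Taken from left to right as drawn, the one reaction is a 1,3-dipolar cycloaddition of a diazo compound to an alkyne and so is the other.

Same in both: the left-hand side holds the diazo compound `C[CH:6]=[N+:4]=[N-:5]`, with C6 bearing a methyl group and one hydrogen, N4 in the middle with the formal plus charge and N5 at the end with the formal minus charge. Its partner on that side is a terminal alkyne with the triple bond C2-C9, where C2 carries hydrogen and C9 carries the group: `FC(F)[C:9]#[CH:2]` in the difluoromethyl member, `c1coc([C:9]#[CH:2])n1` in the oxazol-2-yl member. The right-hand side is one molecule in each case, `C[C@@H:6]1[N:4]=[N:5][C:9](C(F)F)=[CH:2]1` for the difluoromethyl member and `C[C@H:6]1[N:4]=[N:5][C:9](c2ncco2)=[CH:2]1` for the oxazol-2-yl member, with a five-membered ring of C6, N4, N5, C9 and C2. New on that side: C6-C2 forms and N5-C9 forms. C6-N4 drops to a single bond, C2-C9 drops to a double bond, and the formal charges on N4 and N5 are gone. The one changed group is the substituent on C9: the difluoromethyl group in the difluoromethyl member, the oxazol-2-yl group in the oxazol-2-yl member, joined through the ring carbon between its oxygen and its nitrogen. On both sides it sits directly on C9, an atom whose bonds change; on the right-hand side C9 is the ring carbon bonded to N5.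

Two reaction energies within 1.0 kcal/mol of each other are too close to call; otherwise the more negative one is named as the lower; the same structures, optimised at B3LYP-D3(BJ)/def2-SVP, are used for both kinds of energy, and the harmonic frequencies come from that level; the reaction energies compared come from the single level B3LYP-D3(BJ)/def2-SVP, for the gas phase; for both members the reaction energy is taken between the separate, relaxed molecules of the two sides, right-hand side less left-hand side; the zero-point-corrected energy of a molecule is its electronic energy together with what its harmonic vibrations hold at absolute zero.

In electronic energy the reaction energy of the difluoromethyl member is -59.9 kcal/mol and that of the oxazol-2-yl member -58.5 kcal/mol; the difluoromethyl member's reaction energy is the lower of the two, by 1.4 kcal/mol.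

In the zero-point-corrected energy the difluoromethyl member shows a reaction energy of -54.8 kcal/mol, the oxazol-2-yl member one of -53.6 kcal/mol: a difference of 1.2 kcal/mol, and the difluoromethyl member lies lower.

The difference, the oxazol-2-yl member's reaction energy less the difluoromethyl member's, is itself a reaction energy: that of a formal exchange, the oxazol-2-yl member's reaction run forwards and the difluoromethyl member's run backwards.

The shifts from electronic energy to the zero-point-corrected energy are +5.1 kcal/mol (the difluoromethyl member) and +4.9 kcal/mol (the oxazol-2-yl member); that takes the difference from +1.4 kcal/mol to +1.2 kcal/mol: a change of 0.2 kcal/mol.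

For 329 pairs from 315 reactions of the class, one reaction energy shifts by 4.7 kcal/mol and a pair's difference by 0.2 kcal/mol (median sizes); in eight pairs out of ten the difference changes by 0.5 kcal/mol at most; ranking is possible in electronic energy for 261 pairs: in the zero-point-corrected energy the ranking comes out the same in 257, opposite in none, too close to call in 4; this pair is part of that count.

In the case of one more pair from this class, carry the difference in electronic energy over unchanged; eight times out of ten the difference in the zero-point-corrected energy lies within 0.5 kcal/mol of that; in 257 of the 261 ranked pairs the lower member stays the same; for a single reaction energy the median shift is 4.7 kcal/mol, two times the difference's 0.2 kcal/mol or more; the counts compare one setting with the other and give no verdict on the harmonic treatment.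

Held against that rule, this pair's difference changes by 0.2 kcal/mol, within the rule's 0.5 kcal/mol; and the difluoromethyl member keeps the lower reaction energy from electronic energy to the zero-point-corrected energy.

How often such an estimate holds was counted on some computed cases of the class; for further cases it may hold less often.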